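The forecaster reasoned from the structures in `C1C[N:1](C[C@H]2CN(N=N2)c2c3ccc(cc3ncc2)Cl)CCC1.C(NC)([CH2:4][Cl:6])=O>>C([C@H]1CN(c2ccnc3c2ccc(c3)Cl)N=N1)[N+:1]1(CCCCC1)[CH2:4]C(NC)=O.[Cl-:6]` that N1 should attack C4 from the side opposite the chlorine. The step is a halide displacement at carbon by a tertiary amine. The forecaster argued that two neutral molecules giving a pair of opposite charges should face a real energetic cost. Several features were thought to reduce that cost. The forecaster expected the amide carbonyl beside C4 to make that carbon more electrophilic, and it thought the carbonyl acceptor orbital should mix with the breaking carbon-chlorine bond. The forecaster also expected the amide hydrogen to lean toward the departing chloride, and it thought this contact should help with the growing negative charge. The large substrate should further ease the developing ion pair. The forecaster reasoned that the branched side chain on N1 should cost some energy at the five-coordinate carbon. It also reasoned that contacts between the partners would have to be given up to reach the aligned geometry. The forecaster concluded from this balance that the barrier should lie below those of the simplest analogues. The forecaster expected C4-Cl6 to be stretched beyond its normal length at the saddle point, and it expected N1-C4 to stay longer than its final length.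

The neural network potential OrbMol v2 gave coordinates and energies. The zero is the complex of the two partners, with gas-phase electronic energy, where nothing else is named. For this step the calculation arrives at a barrier that comes to 28.8 kcal/mol. The blind forecast of 24.0 kcal/mol for the barrier ended up 4.8 kcal/mol too low. The barrier comes from one starting conformer.

The geometry of the saddle point comes next, with N1-C4-Cl6 at 170° at the saddle point. Bond orders (Wiberg) and charges stem from GFN2-xTB. The two changing bonds of that structure show N1-C4 with a bond order of 0.39 in the transition state and C4-Cl6 with a bond order of 0.46.

Now the lengths, beginning with the new bond. The quaternary ammonium product has N1-C4 at 1.51 Å in the path's last minimum. The computed saddle point has N1-C4 of length 2.00 Å at the saddle point. The guess of 2.00 Å for N1-C4 was right to the printed digit. The bond to chlorine comes last. The chloroacetamide side of the reaction shows C4-Cl6 of length 1.79 Å at the reactant end of the path. The computed saddle point has C4-Cl6 of length 2.35 Å at the saddle point. The forecast of 2.38 Å for C4-Cl6 ended up 0.03 Å too long. The potential imitates ωB97M-V with def2-TZVPD.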